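Look at the two molecules as drawn before you think about any energy. The first is `CC(=O)/[CH:5]=[N+:3](/C)[O-:6]`. Its reacting carbon C5 carries an acetyl group and one hydrogen, N3 carries a methyl group and a formal positive charge, and O6 carries the formal negative charge. The second is `FC(F)(F)[C:7]#[CH:2]`. What sits on its triple bond? A trifluoromethyl group on C7 and a lone hydrogen on C2.

Now read the product, `CC(=O)[C@@H:5]1[N:3](C)[O:6][CH:2]=[C:7]1C(F)(F)F`. Which bonds are new? C5-C7 forms and O6-C2 forms, so the carbon with the acetyl group ends up next to the carbon with the trifluoromethyl group, and the oxygen ends up on the carbon that bears hydrogen. In the drawing C5-N3 drops to a single bond, and the triple bond of the alkyne is drawn as a double bond in the product. At the saddle point the reacting atoms C5, N3, O6, C2 and C7 form a ring of five atoms, and the acetyl carbonyl group is s-trans to the C5-N3 bond.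

How high is the barrier of this step, and how much energy does the ring closure set free? To ask that you need a convention: the level is B3LYP-D3(BJ)/def2-SVP in the gas phase and the energies are given in electronic energy, unless something else is named; a barrier is counted from the separated molecules. The saddle point and the minima on both sides were optimised there, and each further level is a single point on those geometries.

At the geometry's own level the calculation finds a barrier of 4.8 kcal/mol in electronic energy above the separated molecules at B3LYP-D3(BJ)/def2-SVP in the gas phase. For the whole step it arrives at a reaction energy in electronic energy between the separate, relaxed molecules of the two sides at B3LYP-D3(BJ)/def2-SVP in the gas phase that comes to -54.7 kcal/mol.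

What part of that barrier belongs to the dispersion term? Here you can read it directly: at B3LYP-D3(BJ)/def2-SVP, in electronic energy, the D3(BJ) dispersion term lowers the barrier, counted from the separated molecules, by 7.9 kcal/mol. With that term left out, the same basis set yields a barrier of 12.7 kcal/mol in electronic energy above the separated molecules at B3LYP/def2-SVP//B3LYP-D3(BJ)/def2-SVP in the gas phase.

Stay with the uncorrected functional and change the basis set. You then get a barrier of 12.3 kcal/mol in electronic energy above the separated molecules at B3LYP/6-31G(d)//B3LYP-D3(BJ)/def2-SVP in the gas phase. As for the shift, set against B3LYP-D3(BJ)/def2-SVP, B3LYP/6-31G(d)//B3LYP-D3(BJ)/def2-SVP raises the barrier, counted from the separated molecules, by 7.4 kcal/mol, both in electronic energy in the gas phase.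

Next, put the dispersion term back and change the basis set instead. On the same geometries you now have a barrier of 10.0 kcal/mol in electronic energy above the separated molecules at B3LYP-D3(BJ)/def2-TZVP//B3LYP-D3(BJ)/def2-SVP in the gas phase. Against the starting level, set against B3LYP-D3(BJ)/def2-SVP, B3LYP-D3(BJ)/def2-TZVP//B3LYP-D3(BJ)/def2-SVP raises the barrier, counted from the separated molecules, by 5.2 kcal/mol, both in electronic energy in the gas phase.

Two levels remain, each with another functional and another basis set. What do they do to the number? For one of them, set against B3LYP-D3(BJ)/def2-SVP, M06-2X/6-311+G(d,p)//B3LYP-D3(BJ)/def2-SVP raises the barrier, counted from the separated molecules, by 3.0 kcal/mol, both in electronic energy in the gas phase. For the other, set against B3LYP-D3(BJ)/def2-SVP, ωB97X-D/6-311+G(d,p)//B3LYP-D3(BJ)/def2-SVP raises the barrier, counted from the separated molecules, by 5.0 kcal/mol, both in electronic energy in the gas phase.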